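`C/[CH:5]=[CH:3]\[CH:6]=[CH2:7].C/[CH:2]=[CH:8]/[N+](=O)[O-]`

A methyl group on C5, a methyl group on C2 and a nitro group on C8 mark the reacting atoms of `C/[CH:5]=[CH:3]\[CH:6]=[CH2:7].C/[CH:2]=[CH:8]/[N+](=O)[O-]>>C[C@@H:5]1[CH:3]=[CH:6][CH2:7][C@H:2](C)[C@H:8]1[N+](=O)[O-]`. The step drawn here, read from left to right, is a Diels-Alder reaction. The left side holds two molecules. The diene `[CH2:7]=[CH:6]/[CH:3]=[CH:5]\C` is an open chain of five carbons: C5 bears the methyl group and is double-bonded to C3, C3 is singly bonded to C6, and C6 is double-bonded to the methylene end C7. Its C3-C5 double bond is drawn cis, with the methyl group and C6 on the same side. The dienophile `C/[CH:2]=[CH:8]/[N+](=O)[O-]` has the double bond C2-C8, drawn trans, with the methyl group and the nitro group on opposite sides; the nitro nitrogen carries a formal positive charge and one oxygen a formal negative charge. The right side holds one molecule, the cyclohexene `C[C@@H:5]1[CH:3]=[CH:6][CH2:7][C@H:2](C)[C@H:8]1[N+](=O)[O-]`, with a six-membered carbon ring. Two new single bonds close it: C7-C2 forms and C5-C8 forms. Three drawn double bonds are gone: C3-C5 drops to a single bond, C7-C6 drops to a single bond and C2-C8 drops to a single bond. C6-C3 rises to a double bond. In the ring, C5, C2 and C8 are stereocentres, each drawn with a defined configuration and each bearing one hydrogen, and C7 is a methylene group. The geometries come from B3LYP-D3(BJ)/def2-SVP and stay the same at both levels; electronic energies in the gas phase are used throughout; each reaction energy is taken between the separate, relaxed molecules of the two sides. This step's reaction energy reads -47.5 kcal/mol at M06-2X/def2-TZVP and -49.6 kcal/mol at ωB97M-V/def2-TZVP: a shift of -2.1 kcal/mol. Within the class, over 4,069 counted steps, the shift has its median at -2.7 kcal/mol; -4.1 kcal/mol to -1.8 kcal/mol holds eight of ten; this step, one of those counted, lies inside that span. For a further step of this class, the reaction energy at ωB97M-V/def2-TZVP is estimated as the one at M06-2X/def2-TZVP less 2.7 kcal/mol, give or take 1.4 kcal/mol, that span's farthest reach from its median; that margin is on the change of level alone. Applied to this step, the rule turns -47.5 kcal/mol into -50.2 kcal/mol (less 2.7 kcal/mol); the value computed at ωB97M-V/def2-TZVP is -49.6 kcal/mol; the difference, 0.6 kcal/mol, is inside the margin.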